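Which bonds have to be made and broken between the labelled atoms can be read from the reaction as drawn: `N#Cc1ccc([C:8]([CH:5]=[CH2:9])=[N+:3]=[N-:6])cc1>>N#Cc1ccc([C:8]2=[CH:5][CH2:9][N:6]=[N:3]2)cc1`. As drawn, from left to right, this step is a 1,5-electrocyclisation of a vinyldiazo compound to a 3H-pyrazole. The one new bond is C9-N6, and the drawing marks no bond as broken. The left side is an open-chain diazo compound: C8 is doubly bonded to N3, and N3 is doubly bonded to the terminal N6, with a formal positive charge on N3 and a formal negative charge on N6. C8 also carries a vinyl group, made up of C5 and the terminal methylene carbon C9. The right side is a bicyclic-free, neutral structure with no formal charges, built on a five-membered ring that holds two adjacent nitrogen atoms. C9-N6 closes this ring by joining the two ends of the chain. C9-C5 drops to a single bond, and C5-C8 rises to a double bond. In the product, N3 is singly bonded to C8 and doubly bonded to N6, and C9 is a ring methylene carbon between C5 and N6. C5 bears one hydrogen, and C8 bears a phenyl ring with a cyano group at its para position. The geometries come from B3LYP-D3(BJ)/def2-SVP and stay the same at both levels; the comparison is of electronic energies in the gas phase; reaction energies are differences between the reactant and the product, each at its lowest located minimum. At B3LYP-D3(BJ)/def2-SVP this step's reaction energy is -7.9 kcal/mol; at ωB97M-V/def2-TZVP it is -14.7 kcal/mol; that is a shift of -6.8 kcal/mol. Among the 97 steps counted for this class, the median shift is -6.7 kcal/mol, with eight of ten between -7.8 kcal/mol and -5.7 kcal/mol; among those counted, this step lies inside that span. Given a further step of the class, the estimate of the reaction energy at ωB97M-V/def2-TZVP is the value at B3LYP-D3(BJ)/def2-SVP less 6.7 kcal/mol, give or take 1.1 kcal/mol (how far that span reaches from its median); what the margin covers is the shift's spread among the counted steps, not the error of either level. Worked on this step, -7.9 kcal/mol less 6.7 kcal/mol makes -14.6 kcal/mol; the calculation at ωB97M-V/def2-TZVP has -14.7 kcal/mol; the difference, 0.1 kcal/mol, is inside the margin.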